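What catches my eye first is what hangs on the four carbons that have to react. In the first molecule, `[CH:9]#[N+:5][CH2-:6]`, C9 carries one hydrogen and a triple bond to N5, and N5 holds the formal positive charge. On the other side of N5 sits C6, a methylene end with the formal negative charge. So this molecule carries nothing beyond hydrogens, and both its reacting carbons are tied to the same nitrogen. In the second molecule, `N#CC[CH:4]=[CH2:2]`, the double bond runs between C4 and C2. C2 is a plain methylene end with two hydrogens. C4 has one hydrogen and a methylene link that leads on to the cyano group, so the cyano group stands one carbon away from the reacting atom and takes no part in the bonds drawn as changing.

The step as drawn is `[CH:9]#[N+:5][CH2-:6].N#CC[CH:4]=[CH2:2]>>N#CC[C@H:4]1[CH:9]=[N:5][CH2:6][CH2:2]1`. As drawn, from left to right, this step is a 1,3-dipolar cycloaddition of a nitrile ylide to an alkene. Reading the two sides against each other, two bonds form: C9-C4 and C6-C2. The new bonds pair up like with like on the drawing: C6 and C2 each carry two hydrogens, C9 and C4 each carry one. The double bond C4-C2 drops to a single bond, and the triple bond C9-N5 drops to a double bond. The drawn product, `N#CC[C@H]1C=NCC1`, has a five-membered ring with one nitrogen in it, and the arm with the cyano group stays on the ring.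

Here the level is B3LYP-D3(BJ)/def2-SVP in the gas phase, energies are told in electronic energy and a barrier is measured from the complex of the two partners, save where something else is named, and bond orders are Wiberg bond orders in the IAO basis. The path has a single stage. What I want from the calculation is the place of the transition state, the height of the barrier and the energy of the whole reaction.

Where does the transition state lie? The transition state is reached at 37% of the stretch of the path in which the bonds change. The two gaps to look at are C9-C4 and C6-C2: the point at 37% of the stretch of the path in which the bonds change has an electronic energy at B3LYP-D3(BJ)/def2-SVP in the gas phase of 8.9 kcal/mol above the complex of the two partners, with 2.42 Å for C9-C4 (bond order 0.25), 2.40 Å for C6-C2 (0.27). Is that early or late? Early or late is judged here by the bond orders: on average the two forming bonds have come 26% of their way at the transition state (early under 40%, late over 60%), which makes it early; the place on the way, in per cent of the stretch, is a second measure.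

How high is the barrier? The calculation gives an 8.9 kcal/mol barrier in electronic energy above the complex of the two partners at B3LYP-D3(BJ)/def2-SVP in the gas phase. Beside it stands a 10.3 kcal/mol barrier in electronic energy above the complex of the two partners at ωB97M-V/def2-TZVP//B3LYP-D3(BJ)/def2-SVP in the gas phase.

Then look again at C9-C4 and C6-C2: the point at 77% of the stretch of the path in which the bonds change has an electronic energy at B3LYP-D3(BJ)/def2-SVP in the gas phase of 21.1 kcal/mol below the complex of the two partners, with 1.97 Å for C9-C4 (bond order 0.76), 1.93 Å for C6-C2 (0.83). Note that the point at 77% of that stretch is not the path's end: its energy stands 42.9 kcal/mol above the minimum at the product end of the path. The whole step has a reaction energy that comes to -64.0 kcal/mol in electronic energy between the minima at the two ends of the path at B3LYP-D3(BJ)/def2-SVP in the gas phase.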